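`Br/[CH:8]=[CH:5]/[CH:1]=[CH2:7].O=C1C=C(Br)C(=O)[CH:3]=[CH:2]1>>O=C1C=C(Br)C(=O)[C@H:3]2[C@H:8](Br)[CH:5]=[CH:1][CH2:7][C@@H:2]12`

`C/[CH:8]=[CH:5]/[CH:1]=[CH2:7].O=C1C=C(Br)C(=O)[CH:3]=[CH:2]1>>C[C@H:8]1[CH:5]=[CH:1][CH2:7][C@@H:2]2C(=O)C=C(Br)C(=O)[C@H:3]12`

Each of the two reactions drawn here, read from left to right, is a Diels-Alder reaction.

The quinone is the same in the bromo member and the methyl member: a six-membered ring with two ketone carbonyls opposite each other and two ring double bonds, one carrying a bromine atom and the other, between C2 and C3, carrying hydrogens alone. The double bond between C2 and C3 is the one that reacts, and the bromine on the quinone stays on a ring carbon that is not one of the reacting atoms. The other molecule in each case is an open-chain diene, with C7, C1, C5 and C8 in a row, double bonds at C7-C1 and C5-C8, and a methylene end at C7. Two bonds form in both reactions: C7-C2 and C8-C3. C2-C3, C7-C1 and C5-C8 each drop to a single bond, and C1-C5 rises to a double bond. The one change is the group on C8, an atom that gains a new bond: the bromo member has a bromine atom there, the methyl member a methyl group. Each product has a new six-membered ring of C2, C3, C8, C5, C1 and C7, with its double bond at C1-C5, fused at C2-C3 to the old quinone ring, which keeps both carbonyls and its bromine-bearing double bond.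

Which barrier is the lower is said only for gaps over 1.0 kcal/mol; the kind of energy and the medium stay the same throughout: electronic energy, in the gas phase; both levels use one set of geometries, optimised at B3LYP-D3(BJ)/def2-SVP; the two barriers have the same kind of zero: the separated molecules.

At B3LYP-D3(BJ)/def2-SVP the barrier is 9.6 kcal/mol for the bromo member and 6.3 kcal/mol for the methyl member, a gap of 3.3 kcal/mol with the methyl member as the lower.

For the bromo member the barrier at B3LYP-D3(BJ)/def2-TZVP is 13.4 kcal/mol, for the methyl member it is 10.3 kcal/mol; the gap is 3.1 kcal/mol, and the lower barrier is the methyl member's.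

Set against B3LYP-D3(BJ)/def2-SVP, B3LYP-D3(BJ)/def2-TZVP moves the bromo member's barrier by +3.8 kcal/mol and the methyl member's by +4.0 kcal/mol; taken as the methyl member's barrier less the bromo member's, the gap is -3.3 kcal/mol at B3LYP-D3(BJ)/def2-SVP and -3.1 kcal/mol at B3LYP-D3(BJ)/def2-TZVP, a move of 0.2 kcal/mol.

Across 3,505 counted pairs of 3,749 reactions in this class, 4.1 kcal/mol is the median size of a barrier's move and 0.3 kcal/mol that of a gap's; eight of ten gaps move by 0.7 kcal/mol or less; of the 2,051 pairs whose gap is called at B3LYP-D3(BJ)/def2-SVP, the order at B3LYP-D3(BJ)/def2-TZVP is the same in 1,809, the reverse in 2 and too close to call in 240; the count takes in this pair too.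

With a further pair of the class in view, the gap at B3LYP-D3(BJ)/def2-TZVP is usually found within 0.7 kcal/mol of the gap at B3LYP-D3(BJ)/def2-SVP; a barrier by itself moves by 4.1 kcal/mol in the median, at least twice as far as a gap (0.3 kcal/mol); how true either level is lies outside these numbers.

The gap of this pair moves by 0.2 kcal/mol, which lies within the 0.7 kcal/mol that covers eight cases of ten; and the order stands: the lower barrier is the methyl member's at B3LYP-D3(BJ)/def2-SVP and at B3LYP-D3(BJ)/def2-TZVP.

How often such an estimate holds was counted on some computed cases of the class; for further cases it may hold less often.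

Each member's transition state is the exo one; the endo paths are not compared here.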